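Look at the two molecules as drawn, `C=C(C)[S:7]C` and `C[C:5](=[O:3])[O:9][OH:4]`. What sits on the reacting atoms? S7 carries a methyl group and an isopropenyl group. O4 is the outer oxygen of the peroxide unit: it bears H4 and is joined through O9 to the acetyl carbon C5, whose carbonyl oxygen is O3. The products are `C=C(C)[S@:7](C)=[O:4]` and `C[C:5]([OH:3])=[O:9]`. Read the changes off the drawings: S7-O4 forms, O4-O9 breaks, O4-H4 breaks and H4-O3 forms.

How high would you place the saddle point from the structures alone? The forecaster reasoned that a lone pair on sulfur attacks the outer peroxide oxygen while the proton is handed internally to the carbonyl oxygen. It reasoned that this cyclic proton shuttle should keep the climb small. The alkene next to sulfur was expected to make sulfur a slightly weaker nucleophile and so to add a small amount to the barrier. The acetyl group should, in the forecaster's view, make the outer oxygen a good electrophile. For the energy of the reaction, the forecaster argued that a weak oxygen-oxygen bond is traded for a strong sulfur-oxygen bond, so that the step should release a great deal of energy.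

Before any number, the convention: energies are given in electronic energy at ωB97M-V/def2-TZVP//B3LYP-D3(BJ)/def2-SVP in the gas phase, unless something else is named, and a barrier is counted from the separated molecules. In that convention the saddle point stands at a 15.4 kcal/mol barrier in electronic energy above the separated molecules at ωB97M-V/def2-TZVP//B3LYP-D3(BJ)/def2-SVP in the gas phase. On the height of the climb, the blind forecast of 14.0 kcal/mol for the barrier in electronic energy above the separated molecules at ωB97M-V/def2-TZVP//B3LYP-D3(BJ)/def2-SVP in the gas phase came out 1.4 kcal/mol too low, which counts as a hit. The two sides of the equation are separated by a reaction energy in electronic energy between the separate, relaxed molecules of the two sides at ωB97M-V/def2-TZVP//B3LYP-D3(BJ)/def2-SVP in the gas phase that comes to -43.6 kcal/mol. The blind forecast of -55.0 kcal/mol for the reaction energy in electronic energy between the separate, relaxed molecules of the two sides at ωB97M-V/def2-TZVP//B3LYP-D3(BJ)/def2-SVP in the gas phase came out 11.4 kcal/mol too low.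

Is that the only barrier you can quote for this saddle point? Go through the kinds of energy. Zero-point energy is the vibrational energy that a molecule keeps even in its lowest vibrational state. Including it, you get a 15.2 kcal/mol barrier in electronic energy with zero-point energy above the separated molecules at ωB97M-V/def2-TZVP//B3LYP-D3(BJ)/def2-SVP in the gas phase. Next comes a 15.3 kcal/mol barrier in enthalpy above the separated molecules at ωB97M-V/def2-TZVP//B3LYP-D3(BJ)/def2-SVP in the gas phase. For the free energy, going from electronic energy to free energy (harmonic, 1 atm) at B3LYP-D3(BJ)/def2-SVP in the gas phase raises the barrier, counted from the separated molecules, by 10.7 kcal/mol. Changing the standard state, you arrive at a 24.2 kcal/mol barrier in free energy (harmonic, 1 M) above the separated molecules at ωB97M-V/def2-TZVP//B3LYP-D3(BJ)/def2-SVP in the gas phase. With the low modes treated differently, the calculation has a 25.5 kcal/mol barrier in free energy (low modes after Grimme, 1 M) above the separated molecules at ωB97M-V/def2-TZVP//B3LYP-D3(BJ)/def2-SVP in the gas phase.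

What do other levels make of the same geometries? Side by side, with the saddle point and the minima on both sides kept as optimised at B3LYP-D3(BJ)/def2-SVP, the barrier in electronic energy above the separated molecules in the gas phase comes to 4.6 kcal/mol at B3LYP-D3(BJ)/def2-SVP, 16.3 kcal/mol at M06-2X/6-311+G(d,p), 18.4 kcal/mol at M06-2X/def2-TZVP, 8.3 kcal/mol at PBE0-D3(BJ)/def2-SVP and 15.4 kcal/mol at ωB97M-V/def2-TZVP. Now the medium: going from the gas phase to a conductor-like polarizable continuum model of acetonitrile at B3LYP-D3(BJ)/def2-SVP, in electronic energy, lowers the barrier, counted from the separated molecules, by 2.1 kcal/mol. With the other acetonitrile model, going from the gas phase to the SMD (solvation model based on density) continuum model of acetonitrile at B3LYP-D3(BJ)/def2-SVP, in electronic energy, moves the barrier, counted from the separated molecules, by 0.1 kcal/mol, which counts as about the same.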